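Which bonds change in this step, and what can I carry from its barrier to a further step of the same kind?

Start with the groups at the reacting atoms in `C[C:1]#[N+:8][CH2-:6].C[C:3](Oc1ccccc1)=[CH2:5]>>C[C:1]1=[N:8][CH2:6][CH2:5][C@:3]1(C)Oc1ccccc1`: a methyl group sits on C1 of one molecule, while a methyl group and a phenoxy group share C3 of the other. As drawn, from left to right, this step is a 1,3-dipolar cycloaddition of a nitrile ylide to an alkene.

Now take the ylide atom by atom. C1 shares a triple bond with N8, which carries the positive formal charge. N8 is also bonded to C6, a methylene end with the negative formal charge. In the alkene, C3 shares a double bond with C5, a methylene end, and C3 bears no hydrogen. Two bonds form: C1-C3 forms between the carbons bearing the methyl groups, and C6-C5 forms between the two methylene ends. C3-C5 drops to a single bond. The carbon-nitrogen triple bond of the ylide is a double bond in the product, and both formal charges are gone. The product has a five-membered ring made of C1, N8, C6, C5 and C3. C3 is drawn there as a stereocentre.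

The barriers told here are electronic energies, all at B3LYP-D3(BJ)/def2-SVP; no structure was relaxed in a solvent model: each such model acts on the gas-phase geometries as they are; every barrier is taken from the separated molecules. This step has a barrier of 6.5 kcal/mol in the gas phase and one of 8.3 kcal/mol in a conductor-like polarizable continuum model of acetonitrile: a change of +1.8 kcal/mol. In the class as counted, 166 steps, the same change of medium shifts the barrier by +1.8 kcal/mol in the median, and by +0.8 kcal/mol to +2.7 kcal/mol in eight of ten; this step is one of the counted; it lies within that span. With a further step of the class in view, the estimate of the barrier in the conductor-like model of acetonitrile is the value in the gas phase plus 1.8 kcal/mol, the margin being 1.0 kcal/mol (so far does the span reach from its median); the margin takes up the spread of the shift: how near a continuum model comes to a real solvent is another matter; with 1.0 kcal/mol of margin on 1.8 kcal/mol, eight cases of ten share the sign of the shift, while its size runs from +0.8 kcal/mol to +2.7 kcal/mol. For the step at hand, 6.5 kcal/mol plus 1.8 kcal/mol gives 8.3 kcal/mol, the very value computed in the conductor-like model of acetonitrile, to the tenth; the barrier in the gas phase, left as it is, lies 1.8 kcal/mol from the value computed in the conductor-like model of acetonitrile.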